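The forecaster could see the structures, the bonds that change, the level and the medium; it could see no energy and no distance from the calculation. The reaction as drawn is `c1(CNC(c2nc([c:3]([CH:2]=[CH2:9])c(c2)N)OCC)=O)ccc(cc1)S(=O)(=O)C.C[N:1]([CH2:7])C>>[CH2:9]([CH2:7][N:1](C)C)[CH:2][c:3]1c(nc(cc1N)C(NCc1ccc(cc1)S(=O)(=O)C)=O)OCC`. What happens here is an attack of a carbon radical at the methylene end of a vinyl arene. The substrate `c1(C(NCc2ccc(cc2)S(=O)(C)=O)=O)nc(OCC)[c:3](c(c1)N)[CH:2]=[CH2:9]` is a pyridine ring with its vinyl group on C3. The two ring carbons next to C3 carry an ethoxy group and an amino group, and a carboxamide side chain stands further round the ring. The dimethylaminomethyl radical `[CH2:7][N:1](C)C` has its unpaired electron on C7, which is bonded to N1. In the product `C[N:1]([CH2:7][CH2:9][CH:2][c:3]1c(OCC)nc(cc1N)C(NCc1ccc(cc1)S(=O)(C)=O)=O)C`, C9-C7 is a new bond, C9-C2 becomes single, and the unpaired electron stands on C2.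

The forecaster reasoned that the nitrogen lone pair would make the radical strongly nucleophilic. It reasoned that polar charge transfer toward the electron-poor ring should lower the barrier. The forecaster expected the amino and ethoxy groups to work against this by weakening the ring as an acceptor. The forecaster judged the step to be clearly exothermic, since a strong new bond would replace a pi bond. The transition state should therefore be early, with the new bond left long. The forecaster assumed a small intrinsic barrier. It reasoned that the binding between the two partners would have to be paid back. The forecaster thought that free-energy corrections should add only a little.

In what follows, barriers start from the partners' complex, as gas-phase free energy (298 K, 1 atm, low modes after Grimme). The origin of structures and energies is a neural network potential named OrbMol v2.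

For the new bond the calculation gives C9-C7 measuring 1.55 Å at the path's product end and a C9-C7 distance of 2.33 Å in the transition state. The guess of 2.33 Å for C9-C7 is exactly the calculated value. The vinyl group shows a C9-C2 length of 1.33 Å at the reactant end of the path, a C9-C2 distance of 1.36 Å at the transition state and a C9-C2 distance of 1.49 Å at the product end. Its link to the ring has C2-C3 measuring 1.47 Å at the path's reactant end, a C2-C3 distance of 1.46 Å at the transition state and a C2-C3 distance of 1.40 Å at the path's end. In the radical partner the optimised structures carry an N1-C7 distance of 1.38 Å at the reactant end of the path, an N1-C7 distance of 1.37 Å at the saddle point and an N1-C7 distance of 1.45 Å at the path's end.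

On the energy side, the step comes with a reaction energy that comes to -20.8 kcal/mol between the minima at either end. Its height is a 4.9 kcal/mol barrier. The blind guess of 8.0 kcal/mol for the barrier lies 3.1 kcal/mol over the calculated value. A single conformer and arrangement of the partners was followed, and a lower one may exist. The potential aims to copy ωB97M-V in def2-TZVPD.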